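Question: which bonds change in the step `CC(=O)N(C)[C:1]1=[CH:2][C@@H:8]2CC[C@H:7]1[C:3]2=[O:4]>>CC(=O)N(C)[C:1]1=[CH:7]CC[CH:8]=[CH:2]1.[C-:3]#[O+:4]`, and how high is its barrier? In the reactant `CC(=O)N(C)[C:1]1=[CH:2][C@@H:8]2CC[C@H:7]1[C:3]2=[O:4]`, C1 carries the nitrogen of an amide group, and that nitrogen bears a methyl group and an acetyl group; C2, next to C1, carries one hydrogen, and C7 and C8 each carry one hydrogen and one methylene group. As drawn, from left to right, this step is a cheletropic loss of carbon monoxide from a cyclic ketone to a diene.

The reactant is bicyclic. A six-membered ring runs through C1, C2, C8, the two methylene carbons and C7, and C3 links C7 and C8 as a one-carbon bridge. C3 is the carbonyl carbon: it bears no hydrogen and is double-bonded to O4. C1 and C2 share the carbon-carbon double bond of the reactant. C7 is bonded to C1, C3 and one methylene carbon; C8 is bonded to C2, C3 and the other methylene carbon. The two methylene carbons are joined to each other and keep their bonds, and the amide group stays whole on C1.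

C8-C3 breaks and C7-C3 breaks, so C3 leaves the ring system with O4 as `[C-:3]#[O+:4]`. C3-O4 rises to a triple bond, drawn with a formal negative charge on C3 and a formal positive charge on O4. C2-C1 drops to a single bond, and C8-C2 and C1-C7 each rise to a double bond. The six-membered ring remains in `CC(=O)N(C)[C:1]1=[CH:7]CC[CH:8]=[CH:2]1`, now with two double bonds joined through C1-C2, and the amide nitrogen on C1.

Barriers from the reactant at its lowest located minimum, in electronic energy, in the gas phase, on geometries optimised at B3LYP-D3(BJ)/def2-SVP. Between B3LYP-D3(BJ)/def2-SVP and B3LYP-D3(BJ)/def2-TZVP this step's barrier moves by -3.1 kcal/mol: from 32.7 kcal/mol to 29.6 kcal/mol. The class's own record, 378 steps computed alike: a median move of -3.5 kcal/mol, eight of ten from -4.0 kcal/mol to -2.7 kcal/mol: this step lies inside that span. The barrier at B3LYP-D3(BJ)/def2-SVP with the class's median added came within 0.8 kcal/mol of the barrier at B3LYP-D3(BJ)/def2-TZVP in eight of ten or more of these steps: allow for as much on a next step of the class. On this step itself 32.7 kcal/mol with the median added gives 29.2 kcal/mol, 0.4 kcal/mol from the 29.6 kcal/mol at B3LYP-D3(BJ)/def2-TZVP: within that allowance.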